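On the sulfur of `COCC[S@](C)=O` sit a methyl group and an oxygen, and the same sulfur is attached to a two-carbon chain that ends in a methoxy group. Drawn with labels, the whole step is `CO[CH2:5][CH2:6][S@:7](C)=[O:8]>>CO[CH:5]=[CH2:6].C[S:7][OH:8]`. The step drawn here, read from left to right, is a sulfoxide syn elimination.

The reactant is a single open-chain molecule with no partner, and its sulfur is drawn as a stereocentre. C5 carries the methoxy oxygen, C6 and two hydrogens, one of which is named H5. C6 carries C5, S7 and two hydrogens of its own, neither of them labelled. S7 carries C6, the methyl group and O8, and O8 is drawn with a double bond to sulfur and with no hydrogen. The atoms that react lie along one short stretch: H5 on C5, then C6, then S7, then O8. The methoxy group stands on the carbon that gives up the hydrogen, and the sulfur group stands on the neighbouring carbon. The methyl group on sulfur and the methyl group on the ether oxygen carry no labels and keep all their bonds.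

Two bonds break: H5-C5 and C6-S7. One bond forms: H5-O8, which places the hydrogen from carbon on the sulfoxide oxygen. C5-C6 rises to a double bond, and S7-O8 drops to a single bond. The one molecule comes apart into two. `[CH2:6]=[CH:5]OC` is methyl vinyl ether, with the methoxy group on C5 and a methylene end at C6. `C[S:7][OH:8]` is methanesulfenic acid, with S7 holding the methyl group and O8, and O8 bearing the former H5.

Counted from the reactant at its lowest located minimum; in this class one molecule passes through the saddle point; all at B3LYP-D3(BJ)/def2-SVP in the gas phase, the geometries and harmonic frequencies too. Vibrations keep half a quantum each even at absolute zero: the zero-point energy; its change on the way to the saddle point goes into the barrier. 26.0 kcal/mol in electronic energy, 22.1 kcal/mol with zero-point energy: a correction of -3.9 kcal/mol. Four in five of 66 counted reactions of the class show a correction from -4.3 kcal/mol to -3.6 kcal/mol, median -4.0 kcal/mol. For a further reaction of the class: its electronic barrier less 4.0 kcal/mol, margin 0.4 kcal/mol: enough in at least four of five counted reactions. 26.0 kcal/mol less 4.0 kcal/mol leaves 22.0 kcal/mol; computed: 22.1 kcal/mol; the gap, 0.1 kcal/mol, lies inside the margin. With the geometries unchanged, a better level, ωB97M-V/def2-TZVP, gives this step an electronic barrier of 39.6 kcal/mol.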